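`C[Se:9]c1ccccc1Cl.C[C:5](=[O:6])[O:7][OH:2]`

I start with the drawing. Se9 carries a methyl group and an aryl ring, and that ring has a chlorine on the carbon next to the one bonded to Se9. In the peracid, O2 carries H2 and is bonded to O7. O7 sits on the acetyl carbon C5, which also bears the carbonyl oxygen O6. I write the step down: `C[Se:9]c1ccccc1Cl.C[C:5](=[O:6])[O:7][OH:2]>>C[Se@:9](c1ccccc1Cl)=[O:2].C[C:5]([OH:6])=[O:7]`. As drawn, from left to right, this step is an oxidation of a selenide to the selenoxide by a peracid.

I count the changes. Two bonds form: Se9-O2 and H2-O6. Two bonds break: O2-H2 and O2-O7. So O2 ends up on selenium and H2 ends up on O6.

What would one expect from these structures? The selenium lone pair should attack O2, and the weak O2-O7 bond would cleave. The forecaster reasoned that a soft, nucleophilic selenium would need little energy to react, and it expected a low barrier above the complex of the two partners. The transition state should come early, with O2-O7 only partly stretched and the new Se9-O2 bond still long. The forecaster reasoned that H2 would stay on O2 at the transition state and would hop to O6 only afterward. The forecaster concluded that the path would run in two stages, with oxygen-oxygen cleavage and selenium-oxygen formation in the first and proton transfer in the second.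

Now I need numbers, so I fix what they mean. Unless something else is named, an energy here is an electronic energy at B3LYP-D3(BJ)/def2-SVP in the gas phase, and a barrier is counted from the complex of the two partners. The charges are IAO charges and the bond orders are of Wiberg's kind, in the IAO basis.

I follow the path from the reactant end. My eye goes to Se9-O2 and O2-O7: 3% into the stretch of the path in which the bonds change, the electronic energy at B3LYP-D3(BJ)/def2-SVP in the gas phase stands at 9.7 kcal/mol above the complex of the two partners; Se9-O2 is 2.58 Å long (bond order 0.09), H2-O6 is 1.78 Å long (0.09), O2-H2 is 0.99 Å long (0.75), O2-O7 is 1.47 Å long (0.89).

Where does the transition state lie? The transition state comes at 41% of the stretch of the path in which the bonds change. The blind forecast that the transition state would be early holds: the four forming and breaking bonds have made 26% of their change in bond order at the transition state, on average: by that measure (under 40% early, over 60% late) it is early; where it lies on the way, in per cent of the stretch, is another measure.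

How high is it? For the saddle point I get a barrier of 22.9 kcal/mol in electronic energy above the complex of the two partners at ωB97M-V/def2-TZVP//B3LYP-D3(BJ)/def2-SVP in the gas phase. Along the path itself I get a barrier of 15.3 kcal/mol in electronic energy above the complex of the two partners at B3LYP-D3(BJ)/def2-SVP in the gas phase. On the barrier, the blind forecast of 12.0 kcal/mol for the barrier in electronic energy above the complex of the two partners at B3LYP-D3(BJ)/def2-SVP in the gas phase was 3.3 kcal/mol too low.

Next I settle the sequence. Which bond moves first, O2-O7 or O2-H2? The blind forecast that O2-O7 would change before O2-H2 along the path holds: along the path O2-O7 changes before O2-H2. O2-O7 reaches half of its change at 43% of the stretch of the path in which the bonds change, and O2-H2 reaches half of its change at 90% of that stretch.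

And Se9-O2? Se9-O2 reaches half of its change at 54% of that stretch.

What does H2 do? Along the path H2-O6 and O2-H2 change together.

I commit to the shape of the path now. As to its stages, the blind forecast that the path would run in two stages does not hold: the path has a single stage.

I return to the proton and look at O2-H2 and H2-O6 once more: 73% into the stretch of the path in which the bonds change, the electronic energy at B3LYP-D3(BJ)/def2-SVP in the gas phase stands at 11.2 kcal/mol above the complex of the two partners; Se9-O2 is 1.94 Å long (bond order 0.75), H2-O6 is 1.58 Å long (0.21), O2-H2 is 1.05 Å long (0.65), O2-O7 is 2.14 Å long (0.21).

The point at 73% of that stretch is not the path's end: its energy stands 43.7 kcal/mol above the minimum at the product end of the path. The calculation gives a -32.5 kcal/mol reaction energy in electronic energy between the minima at the two ends of the path at B3LYP-D3(BJ)/def2-SVP in the gas phase.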